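`COC(=O)C[C:9]1=[CH:5][CH:1]=[CH:8][CH2:7][S:10](=O)(=O)[CH2:2]1`

The ring sulfur S10 carries two oxygens and is bonded to two methylene carbons, C7 and C2. C7 has C8 as its neighbour, and C8 is doubly bonded to C1. C2 has C9 as its neighbour, and C9 is doubly bonded to C5 and carries a side chain: a methylene group joined to a methyl ester. C5, C1 and C8 each bear one hydrogen.

The step as drawn is `COC(=O)C[C:9]1=[CH:5][CH:1]=[CH:8][CH2:7][S:10](=O)(=O)[CH2:2]1>>COC(=O)C[C:9](/[CH:5]=[CH:1]\[CH:8]=[CH2:7])=[CH2:2].O=[S:10]=O`.

As drawn, from left to right, this step is a cheletropic loss of sulfur dioxide from a 2,7-dihydrothiepine 1,1-dioxide to a hexa-1,3,5-triene whose middle double bond is cis along the chain.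

The drawn ring has seven atoms, S10 and six carbons, and its two double bonds are linked through C1-C5. Two bonds break, C7-S10 and C2-S10, and S10 leaves with both its oxygens as sulfur dioxide. In the open chain, C7-C8, C1-C5 and C9-C2 each rise to a double bond, while C8-C1 and C5-C9 each drop to a single bond. C7 and C2 are now methylene ends, and C9 bears the ester side chain at the branch point.

Counted from the reactant at its lowest located minimum: electronic energies, gas phase, geometries from B3LYP-D3(BJ)/def2-SVP throughout. The barrier of this step: 20.3 kcal/mol at B3LYP-D3(BJ)/def2-SVP; 25.0 kcal/mol at B3LYP-D3(BJ)/def2-TZVP; the move, +4.7 kcal/mol. The class's own record, 109 steps computed alike: a median move of +4.9 kcal/mol, eight of ten from +4.3 kcal/mol to +5.3 kcal/mol: this step lies inside that span. The rule to carry over to a next step of this class computed alike: barrier at B3LYP-D3(BJ)/def2-SVP plus the class's median gives the barrier at B3LYP-D3(BJ)/def2-TZVP, within 0.6 kcal/mol for eight of ten or more of the steps counted. This step's own barriers, 20.3 kcal/mol at B3LYP-D3(BJ)/def2-SVP and 25.0 kcal/mol at B3LYP-D3(BJ)/def2-TZVP, differ by 4.7 kcal/mol; adding the median gives 25.2 kcal/mol and leaves 0.2 kcal/mol: within the allowance. The 109 steps counted include this step. This step's barrier is better taken from ωB97M-V/def2-TZVP, which on the same geometries gives 37.0 kcal/mol.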